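`C1CC1[C:2]([CH:6]=[CH2:1])=[O:9].C1C[CH:3]=[CH:4]1>>C1CC1[C:2]1=[CH:6][CH2:1][C@H:4]2CC[C@H:3]2[O:9]1`

`c1coc([C:2]([CH:6]=[CH2:1])=[O:9])c1.C1C[CH:3]=[CH:4]1>>c1coc([C:2]2=[CH:6][CH2:1][C@H:4]3CC[C@H:3]3[O:9]2)c1`

The pair shown is made of two reactions of a single class: from left to right as drawn, a hetero-Diels-Alder reaction of a heterodiene with an alkene each time.

The single change between the two structures: the cyclopropyl member carries a cyclopropyl group on C2, and the 2-furyl member carries a 2-furyl group there. Left-hand side, both members: two molecules. One is a ketone with C2 as its carbonyl carbon, double-bonded to O9 and joined to the vinyl unit C6 and C1. The other is cyclobutene, with C3 and C4 as its double-bonded pair. Right-hand side, both members: one molecule, with a ring of six atoms (O9, C2, C6, C1, C4, C3) fused to the four-membered ring through C3-C4.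

New on the right: C1-C4 and O9-C3, two bonds that the left-hand side does not have. No link between two atoms is gone outright; three double bonds are. C2-O9 drops to a single bond, C1-C6 drops to a single bond, and C4-C3 drops to a single bond. C6-C2 rises to a double bond.

Where the group sits: on the left it is attached to the carbonyl carbon C2, on the right to that same C2, now a ring atom. That puts it directly on an atom whose bonds change, with O9 and C6 one bond further on.

Neither kind of energy has structures of its own: structures and harmonic frequencies are those of B3LYP-D3(BJ)/def2-SVP; two reaction energies within 1.0 kcal/mol of each other are too close to call; otherwise the more negative one is named as the lower; right-hand side less left-hand side, taken between the separate, relaxed molecules of the two sides: that is either member's reaction energy; neither the level nor the medium changes: each number is a reaction energy at B3LYP-D3(BJ)/def2-SVP in the gas phase; each free energy is that of ideal gases at 1 atm and 298.15 K; two molecules end as one in both reactions: translation and rotation are given up for vibration, a loss of entropy that the free energy counts and the electronic energy does not.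

In electronic energy the reaction energy of the cyclopropyl member is -34.6 kcal/mol and that of the 2-furyl member -35.8 kcal/mol: a difference of 1.2 kcal/mol, and the 2-furyl member lies lower.

For the reaction energy in free energy the calculation returns -16.3 kcal/mol for the cyclopropyl member and -17.9 kcal/mol for the 2-furyl member; the difference comes to 1.6 kcal/mol, and the lower value belongs to the 2-furyl member.

The 2-furyl member's reaction energy less the cyclopropyl member's equals the energy of an exchange on paper, in which the 2-furyl member's reaction runs forwards and the cyclopropyl member's backwards.

As the kind of energy changes, the cyclopropyl member's reaction energy shifts by +18.3 kcal/mol, the 2-furyl member's by +17.9 kcal/mol; with its sign, the difference is -1.2 kcal/mol before and -1.6 kcal/mol after the change, 0.4 kcal/mol apart.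

Within the class (112 counted pairs from 141 reactions), 0.2 kcal/mol is the median size of a difference's change, 19.0 kcal/mol that of a reaction energy's shift; in eight pairs out of ten the change is 0.4 kcal/mol or less; a lower member can be named in electronic energy in 76 pairs: in free energy the same member is lower in 69, the other in none, and the call is too close in 7; this pair was itself counted.

If a further pair from the class is to be judged, the difference in electronic energy serves as the estimate in free energy, to within 0.4 kcal/mol eight times out of ten; of the 76 ranked pairs the ranking survives in 69; the 0.2 kcal/mol of a difference compares with 19.0 kcal/mol for a reaction energy on its own: at least double; the 0.4 kcal/mol reflects how the differences scatter, not how accurate the harmonic treatment is.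

This pair: a change of 0.4 kcal/mol in the difference, within the 0.4 kcal/mol that covers eight pairs in ten; the 2-furyl member stays the lower member, in electronic energy and in free energy.

How often such an estimate holds was counted on some computed cases of the class; for further cases it may hold less often.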